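A: The forecaster's first thought on seeing `C=[C:4](C)[N+:1](=C)/C([O-])=[N:2]/O` and `C=[C:4](C)[N:2](O)C(=O)[N:1]=C` was that the isopropenyl carbon would slide from one nitrogen to the other across the unit of nitrogen, carbon and nitrogen.

B: Let me read the drawing. N1 bears a formal positive charge and a methylene group. The carbon between the nitrogens bears the negatively charged oxygen. N2 bears the hydroxyl group.

A: Yes. C4-N1 breaks and N2-C4 forms. The reacting atoms close a ring of four, and the drawn product has a carbonyl group and carries no formal charges.

B: What did the forecaster make of that loss of charges?

A: The forecaster reasoned that the charge separation should place the reactant high in energy. It reasoned that the uncharged product with its carbonyl group should lie below it. From that pull the forecaster concluded that the transition state would be early.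

B: And the barrier?

A: The forecaster argued that a four-membered arrangement would give poor overlap and cost energy. It thought that the vinyl pi system of the migrating carbon could touch both nitrogens and help somewhat. The forecaster also thought that the negatively charged oxygen would push electron density toward N1 (a mistake, since by resonance that oxygen donates to N2, not N1) and so ease the departure of C4. It judged that N2 would be only a moderate nucleophile with the hydroxyl group on it. The forecaster expected the penalty of the four-center shift and the pull toward the product to balance in its figure for the barrier.

B: How did it picture the two bonds at the saddle point?

A: The forecaster expected the breaking bond to be stretched noticeably but still close to its starting length. It expected the forming bond to be still long.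

B: Then the geometry. Where does the breaking bond begin?

A: The calculation gives C4-N1 measuring 1.46 Å at the reactant end of the path. At the saddle point it gives C4-N1 measuring 1.75 Å at the transition state. On this length: the forecast of 1.95 Å for C4-N1 was 0.20 Å too long.

B: And the new bond?

A: The calculation gives N2-C4 measuring 1.88 Å. On this length: the forecast of 2.15 Å for N2-C4 was 0.27 Å too long. For reference, the path ends with N2-C4 measuring 1.41 Å at the product end of the path.

B: Is the saddle point a proper one, and what moves in it?

A: The calculation finds a single imaginary frequency of 588i cm-1. In that mode, of the stretching of the two forming and breaking bonds in the imaginary mode, C4-N1 makes up 55%. As for the course of the path, the path has a single stage, and along the path N2-C4 and C4-N1 change together.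

B: What do the bond orders say about how far things have come? State the convention.

A: For what comes next, charges are IAO charges and bond orders are Wiberg bond orders in the IAO basis, at B3LYP-D3(BJ)/def2-SVP. The saddle point shows an N2-C4 bond order of 0.46 at the transition state and a C4-N1 bond order of 0.58. By the calculation, the two forming and breaking bonds have made 41% of their change in bond order on average, with a synchronicity of 0.95 at the transition state.

B: That brings us to the position of the transition state.

A: On the position: the blind forecast that the transition state would be early does not hold: this is a central transition state.

B: Now energies. Which convention?

A: Throughout, energies are given in electronic energy at ωB97M-V/def2-TZVP//B3LYP-D3(BJ)/def2-SVP in the gas phase, unless something else is named, and a barrier is counted from the minimum at the reactant end of the path. For the step as a whole the calculation gives a reaction energy in electronic energy between the minima at the two ends of the path at ωB97M-V/def2-TZVP//B3LYP-D3(BJ)/def2-SVP in the gas phase that comes to -23.0 kcal/mol.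

B: How high is the climb at the other levels?

A: The calculation gives a barrier of 40.0 kcal/mol in electronic energy above the minimum at the reactant end of the path at B3LYP-D3(BJ)/def2-SVP in the gas phase. It also gives a barrier of 43.2 kcal/mol in electronic energy above the minimum at the reactant end of the path at M06-2X/def2-TZVP//B3LYP-D3(BJ)/def2-SVP in the gas phase.

B: And at the level that the forecast addressed?

A: There the calculation gives a barrier of 41.4 kcal/mol in electronic energy above the minimum at the reactant end of the path at ωB97M-V/def2-TZVP//B3LYP-D3(BJ)/def2-SVP in the gas phase. On the barrier: the blind forecast of 32.0 kcal/mol for the barrier in electronic energy above the minimum at the reactant end of the path at ωB97M-V/def2-TZVP//B3LYP-D3(BJ)/def2-SVP in the gas phase was 9.4 kcal/mol too low.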